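`O=[N+]([O-])[C@@H:4]([CH2:6][CH:7]=[CH2:1])[CH:2]=[CH2:8]`

Two sigma bonds define this rearrangement: C1-C8 forms between the two terminal methylene carbons, and C6-C4 breaks at the carbon that bears the nitro group. The reactant `O=[N+]([O-])[C@@H:4]([CH2:6][CH:7]=[CH2:1])[CH:2]=[CH2:8]` holds two vinyl units, C7 with C1 and C2 with C8, joined through the chain from C6 to C4. In the product `O=[N+]([O-])/[CH:4]=[CH:2]/[CH2:8][CH2:1][CH:7]=[CH2:6]` the double bonds have changed places. C7-C6 rises to a double bond and C4-C2 rises to a double bond, while C1-C7 drops to a single bond and C2-C8 drops to a single bond. The nitro group, attached to a saturated carbon in the reactant, stands on an alkene carbon in the product.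

At the saddle point the reacting atoms C1, C7, C6, C4, C2 and C8 form a ring of six atoms, and its shape is a boat. This saddle point and the minima on both sides were optimised at B3LYP-D3(BJ)/def2-SVP; each other level enters as a single point on those structures.

Two questions are open. How high is the barrier of this step at each level? How far does each level stand from the geometry's own?

A convention comes before any energy: what follows is electronic energy at B3LYP-D3(BJ)/def2-SVP in the gas phase wherever nothing else is named, with each barrier counted from the reactant at its lowest located minimum. For the boat saddle point, with the saddle point and the minima on both sides kept as optimised at B3LYP-D3(BJ)/def2-SVP, the barrier in electronic energy above the reactant at its lowest located minimum in the gas phase comes to 37.7 kcal/mol at B3LYP-D3(BJ)/def2-SVP, 36.5 kcal/mol at B3LYP-D3(BJ)/def2-TZVP, 43.5 kcal/mol at M06-2X/def2-TZVP, 39.4 kcal/mol at PBE0-D3(BJ)/def2-TZVP and 46.1 kcal/mol at ωB97M-V/def2-TZVP.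

The reaction energies form a separate matter. The geometry's own level gives a -0.3 kcal/mol reaction energy in electronic energy between the separate, relaxed molecules of the two sides at B3LYP-D3(BJ)/def2-SVP in the gas phase. With the triple-zeta basis set the calculation finds a -0.6 kcal/mol reaction energy in electronic energy between the separate, relaxed molecules of the two sides at B3LYP-D3(BJ)/def2-TZVP//B3LYP-D3(BJ)/def2-SVP in the gas phase. Next stands a 0.6 kcal/mol reaction energy in electronic energy between the separate, relaxed molecules of the two sides at M06-2X/def2-TZVP//B3LYP-D3(BJ)/def2-SVP in the gas phase. The fourth level yields a -1.0 kcal/mol reaction energy in electronic energy between the separate, relaxed molecules of the two sides at PBE0-D3(BJ)/def2-TZVP//B3LYP-D3(BJ)/def2-SVP in the gas phase. The fifth returns a 0.8 kcal/mol reaction energy in electronic energy between the separate, relaxed molecules of the two sides at ωB97M-V/def2-TZVP//B3LYP-D3(BJ)/def2-SVP in the gas phase.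

There remain the shifts of the barrier against the geometry's own level, taken in the same order of levels. In electronic energy in the gas phase, the change from B3LYP-D3(BJ)/def2-SVP to B3LYP-D3(BJ)/def2-TZVP//B3LYP-D3(BJ)/def2-SVP lowers the barrier, counted from the reactant at its lowest located minimum, by 1.2 kcal/mol. In electronic energy in the gas phase, the change from B3LYP-D3(BJ)/def2-SVP to M06-2X/def2-TZVP//B3LYP-D3(BJ)/def2-SVP raises the barrier, counted from the reactant at its lowest located minimum, by 5.9 kcal/mol. In electronic energy in the gas phase, the change from B3LYP-D3(BJ)/def2-SVP to PBE0-D3(BJ)/def2-TZVP//B3LYP-D3(BJ)/def2-SVP raises the barrier, counted from the reactant at its lowest located minimum, by 1.8 kcal/mol. In electronic energy in the gas phase, the change from B3LYP-D3(BJ)/def2-SVP to ωB97M-V/def2-TZVP//B3LYP-D3(BJ)/def2-SVP raises the barrier, counted from the reactant at its lowest located minimum, by 8.4 kcal/mol.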